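`[F:1][C:6][F:2].COc1ccccc1C(C)(C)[C:7]#[CH:4]>>COc1ccccc1C(C)(C)[C:7]1=[CH:4][C:6]1([F:1])[F:2]`

`[F:1][C:6][F:2].CC(C)(c1ccc(F)cc1)[C:7]#[CH:4]>>CC(C)(c1ccc(F)cc1)[C:7]1=[CH:4][C:6]1([F:1])[F:2]`

One class holds both reactions shown: taken from left to right as drawn, either one is an addition of a singlet carbene to an alkyne (a cyclopropene forms).

The single change between the two structures lies on the benzene ring: the 2-methoxyphenyl member carries a methoxy group ortho to the ring carbon that bears the side chain, and the 4-fluorophenyl member carries a fluorine atom para to that ring carbon. On the left-hand side of each reaction stand two molecules. One is difluorocarbene, whose carbon C6 holds F1 and F2. The other is a terminal alkyne with the triple bond C4-C7; C4 bears a hydrogen atom, and C7 is bonded to a quaternary carbon that carries two methyl groups and the substituted phenyl ring. On the right-hand side stands one molecule, a cyclopropene, with a three-membered ring of C4, C6 and C7. This side has two bonds that the left-hand side lacks, C6-C4 and C6-C7, and they are the same two in both members. The triple bond between C4 and C7 is a double bond on the right-hand side, and no connection between two atoms is gone. The changed group stands further off on both sides: the quaternary carbon lies between C7 and the phenyl ring, so the methoxy group or the fluorine atom is attached to a ring that touches none of the atoms C4, C6 and C7.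

A reaction energy is, for both members, the difference between the separate, relaxed molecules of the two sides, left-hand side subtracted from right-hand side; reactants and products keep the structures optimised at B3LYP-D3(BJ)/def2-SVP, where their harmonic frequencies are computed as well; only the kind of energy changes; level and medium stay B3LYP-D3(BJ)/def2-SVP and the gas phase; which member has the lower, that is the more negative, reaction energy is said only for differences above 1.0 kcal/mol; a molecule's zero-point-corrected energy takes in, beside the electronic energy, the energy that its harmonic vibrations keep at absolute zero.

In electronic energy the 2-methoxyphenyl member shows a reaction energy of -60.1 kcal/mol, the 4-fluorophenyl member one of -58.5 kcal/mol; the two differ by 1.6 kcal/mol, with the 2-methoxyphenyl member the lower.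

The 2-methoxyphenyl member has a reaction energy of -56.2 kcal/mol in the zero-point-corrected energy, the 4-fluorophenyl member one of -54.6 kcal/mol; the difference comes to 1.6 kcal/mol, and the lower value belongs to the 2-methoxyphenyl member.

The difference, the 4-fluorophenyl member's reaction energy less the 2-methoxyphenyl member's, is itself a reaction energy: that of a formal exchange, the 4-fluorophenyl member's reaction run forwards and the 2-methoxyphenyl member's run backwards.

On going from electronic energy to the zero-point-corrected energy the reaction energy of the 2-methoxyphenyl member shifts by +3.9 kcal/mol, the one of the 4-fluorophenyl member by +3.9 kcal/mol; the difference is +1.6 kcal/mol both times: unchanged to the tenth.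

In this class, where 249 pairs of 147 reactions are counted, a pair's difference changes by a median of 0.1 kcal/mol, against 3.7 kcal/mol for a reaction energy alone, both as sizes; in eight pairs out of ten the change is 0.2 kcal/mol or less; ranking is possible in electronic energy for 101 pairs: in the zero-point-corrected energy the ranking comes out the same in 96, opposite in none, too close to call in 5; the pairs counted for the class include this pair.

If a further pair from the class is to be judged, the difference in electronic energy is kept as the estimate in the zero-point-corrected energy, with 0.2 kcal/mol either way covering eight cases out of ten; the lower member stays the lower in 96 of 101 pairs that can be ranked; a difference changes by 0.1 kcal/mol in the median, a reaction energy on its own shifts by 3.7 kcal/mol: at least twice as much; agreement between the two settings is counted; the accuracy of the harmonic treatment is a separate matter.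

The rule holds exactly here: the difference is the same to the tenth at both settings; the 2-methoxyphenyl member stays the lower member, in electronic energy and in the zero-point-corrected energy.

How often such an estimate holds was counted on some computed cases of the class; for further cases it may hold less often.

B3LYP-D3(BJ)/def2-SVP puts the electronic reaction energies too low: on the same geometries ωB97M-V/def2-TZVP gives -52.7 kcal/mol for the 2-methoxyphenyl member and -50.9 kcal/mol for the 4-fluorophenyl member.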